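On the left, `CO[C:9](=[O:7])[N-:3][N+:2]#[C:6]c1cccnc1` carries a pyridine ring on C6 and a methoxy group on C9; the right side is `CO[c:9]1[o:7][c:6](-c2cccnc2)[n:2][n:3]1`. As drawn, from left to right, this step is a ring closure of an N-acyl nitrile imine to a 1,3,4-oxadiazole. The ring closes through the carbonyl oxygen of the alkoxycarbonyl group on nitrogen, not through that group's alkoxy oxygen. In the reactant, the five atoms C6, N2, N3, C9 and O7 make an open chain. C6 carries no hydrogen: its neighbours are the pyridine ring and N2, to which it is triply bonded. The pyridine ring is attached through a carbon with one ring carbon between it and the ring nitrogen. N2 bears a formal positive charge and N3 a formal negative charge, and N3 is bonded to the carbonyl carbon C9. C9 also holds O7, doubly bonded, and the methoxy group. The new bond is C6-O7, which joins the two ends of the chain into a five-membered ring. C9-O7 drops to a single bond. N3-C9 rises to a double bond. C6-N2, a triple bond on the left, is drawn as a double bond in the ring. Both formal charges are absent from the product. Barriers are heights above the reactant at its lowest located minimum; the structures are the gas-phase ones throughout, and a solvent model is laid on them in single-point calculations; barriers are told in electronic energy, at B3LYP-D3(BJ)/def2-SVP. This step's barrier is 11.0 kcal/mol in the gas phase and 13.1 kcal/mol in a conductor-like polarizable continuum model of acetonitrile, a shift of +2.1 kcal/mol with the change of medium. Taking the 134 counted steps of the class together, eight of ten shifts lie from +0.6 kcal/mol to +1.9 kcal/mol, around a median of +1.5 kcal/mol; this step is one of the counted; it lies above that span. If a further step of this class is in question, the barrier in the gas phase plus 1.5 kcal/mol serves as the estimate of the one in the conductor-like model of acetonitrile, the margin being 0.9 kcal/mol, the span's greatest distance from the median; the margin takes up the spread of the shift: how near a continuum model comes to a real solvent is another matter; more than half of the median shift is margin here (0.9 kcal/mol of 1.5 kcal/mol): the direction carries to a further step, the size much less so. This step's barrier by the rule is 11.0 kcal/mol plus 1.5 kcal/mol, which is 12.5 kcal/mol, beside 13.1 kcal/mol computed in the conductor-like model of acetonitrile, so that 0.6 kcal/mol lies between the two, inside the margin; the barrier in the gas phase, left as it is, lies 2.1 kcal/mol from the value computed in the conductor-like model of acetonitrile; a step past the span's end nearer the median may still be inside the margin, which goes by the longer side.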